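The ring of atoms in which the bonds change has six members, and the reaction as drawn supplies all of them: `O=[N+]([O-])/[CH:5]=[CH:3]/[CH:1]=[CH2:6].C[N:2]=[O:9]>>C[N:2]1[C@H:5]([N+](=O)[O-])[CH:3]=[CH:1][CH2:6][O:9]1`. The step drawn here, read from left to right, is a hetero-Diels-Alder reaction of a diene with a heterodienophile. Two molecules stand on the left side. The diene, `[CH2:6]=[CH:1]/[CH:3]=[CH:5]/[N+](=O)[O-]`, is an open chain of four carbons, with one double bond between C5 and C3 and another between C1 and C6, the two joined by the single bond C3-C1. The nitro group stands on C5, and C6 is a methylene end. The heterodienophile, `C[N:2]=[O:9]`, is nitrosomethane, with a methyl group on N2 and a double bond between N2 and O9. One molecule stands on the right side, `C[N:2]1[O:9][CH2:6][CH:1]=[CH:3][C@H:5]1[N+](=O)[O-]`, whose ring runs from N2 through C5, C3, C1, C6 and O9 back to N2. Two bonds are new there: C5-N2 forms at the nitro-bearing end of the chain, and C6-O9 forms at the methylene end. No pair of atoms bonded on the left side comes apart. C5-C3 drops to a single bond. C1-C6 drops to a single bond. N2-O9 drops to a single bond. C3-C1 rises to a double bond. C5 is a stereocentre on the right side, drawn with one defined configuration. Both reaction energies are taken between the separate, relaxed molecules of the two sides, the reactant side's energy being taken off the product side's; throughout this class two molecules become one; energies, geometries and harmonic frequencies alike come from B3LYP-D3(BJ)/def2-SVP, gas phase; each species counts as an ideal gas at 1 atm, 298.15 K. This step's reaction energy: -35.8 kcal/mol in electronic energy, -16.9 kcal/mol in free energy; the correction is +18.9 kcal/mol. +15.1 kcal/mol is the entropy term by itself: two freely moving molecules have become one, which trades translation and rotation for vibration; zero-point energy and thermal enthalpy make up the other +3.8 kcal/mol of the correction. Across all classes, over 22,021 computed steps in which two molecules become one (none larger than 28 non-hydrogen atoms), the correction has a median of +18.1 kcal/mol, and four in five lie between +16.1 kcal/mol and +19.7 kcal/mol; without a class to go by, the estimate is the electronic reaction energy plus 18.1 kcal/mol, give or take 2.0 kcal/mol. That count is mostly of cycloadditions, though, and a whole class of any kind can lie outside its margin, often at about 15 kcal/mol. In this one class 648 steps are counted: median correction +18.7 kcal/mol, four fifths of them between +17.1 kcal/mol and +19.4 kcal/mol; this step's own correction lies inside that range. For a further step of the class: add 18.7 kcal/mol to its electronic reaction energy to obtain the one in free energy; margin 1.6 kcal/mol (how far that range reaches from its median); the margins told here describe the correction's spread, not the reaction energy's accuracy. Here the rule by the count of molecules yields -17.7 kcal/mol and the calculation -16.9 kcal/mol: a gap of 0.8 kcal/mol, inside that rule's margin of 2.0 kcal/mol. The class's rule, worked likewise: -35.8 kcal/mol plus 18.7 kcal/mol gives -17.1 kcal/mol, 0.2 kcal/mol from the computed -16.9 kcal/mol, inside the class's margin of 1.6 kcal/mol; the nearer estimate is the class's.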